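The question: what barrier does the step `[H]/N=[CH:6]\[C:3](N)=N\[H].C[NH:2]C>>[H]/N=[C:3](\N)[N:2](C)C.N=[CH2:6]` have in two kinds of calculation, and where does it stand among its like? As drawn, C3 bears an amino group and an imine nitrogen with its hydrogen, and its neighbour C6 bears one hydrogen and a second imine nitrogen with its hydrogen. Sorted by what happens to the bonds, this step stands with steps that start from two molecules, from a public data set, recomputed alike, in which likewise a carbon-hydrogen bond forms, a carbon-nitrogen bond forms, a carbon-carbon bond breaks and a hydrogen-nitrogen bond breaks. In the steps of one class the same bonds change and the same ones share an atom; the members have at most 10 non-hydrogen atoms. The first molecule, `[H]/N=[CH:6]\[C:3](N)=N\[H]`, is an amidine with C3 as its amidine carbon and the imine carbon C6 as the substituent on C3. The second molecule, `C[NH:2]C`, is dimethylamine: N2 bears two methyl groups and H2, its one hydrogen. N2-H2 breaks and H2-C6 forms, which hands H2 from N2 to C6. C3-C6 breaks and N2-C3 forms, which puts N2 on C3 in the place of C6. At the saddle point N2, H2, C6 and C3 make up a ring of four atoms. C3 now bears the amino group, the imine nitrogen and the dimethylamino group of N2, and `[H]/N=[C:3](\N)[N:2](C)C` is a guanidine. C6 now bears the former H2 beside its old hydrogen, and `C=N` is methanimine, a molecule of its own. The geometries come from B3LYP-D3(BJ)/def2-SVP; the barriers, electronic energies in the gas phase, count from the separated molecules. From M06-2X/def2-TZVP to ωB97M-V/def2-TZVP this step's barrier goes from 68.5 kcal/mol to 68.7 kcal/mol: by +0.2 kcal/mol. Among the 90 steps of its class computed alike the median move is +0.6 kcal/mol; between +0.1 kcal/mol and +1.1 kcal/mol lie eight of ten: this step lies inside that span. For a next step computed alike expect the barrier at ωB97M-V/def2-TZVP within 0.5 kcal/mol of its barrier at M06-2X/def2-TZVP plus the class's median: of the steps counted, eight of ten or more bear that out. With nothing added this step's barriers at M06-2X/def2-TZVP and at ωB97M-V/def2-TZVP lie 0.2 kcal/mol apart; with the median added the sum reads 69.1 kcal/mol and misses by 0.4 kcal/mol: within the allowance; on this step the median added makes the miss larger, not smaller. The 90 steps counted include this step.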